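Which bonds have to be made and broken in `c1ccc([C:3]([O:9][CH2:5][CH:4]=[CH2:8])=[S:2])nc1>>c1ccc([C:3](=[O:9])[S:2][CH2:8][CH:4]=[CH2:5])nc1`? S2-C8 has to form and O9-C5 has to break. As drawn, from left to right, this step is a concerted [3,3] rearrangement of an O-allylic thiono compound to the S-allylic thiolo compound. What do you have at the start? Look at C3: it carries a double bond to S2, a single bond to O9, and a pyridine ring, joined through the ring carbon next to the nitrogen. O9 bears the allyl chain. Read that chain from the oxygen end: C5 is a methylene, C4 is a methine, and C8 is the terminal methylene, double-bonded to C4. Which carbon of the chain does S2 take? It takes C8, the terminal carbon, and C5 is the carbon that lets go of O9. What is new in the product? S2 now bears C8 as a methylene, and O9 is the carbonyl oxygen on C3. C3-O9 rises to a double bond and S2-C3 drops to a single bond. In the chain, C4-C8 drops to a single bond and C5-C4 rises to a double bond, with C5 as the new terminal methylene. Counted from the reactant at its lowest located minimum: electronic energies, gas phase, geometries from B3LYP-D3(BJ)/def2-SVP throughout. The transition state computed for this step is a boat. This step's barrier reads 35.1 kcal/mol at M06-2X/def2-TZVP and 33.6 kcal/mol at ωB97M-V/def2-TZVP, a move by -1.5 kcal/mol. Eight of ten of the 201 steps of its class computed alike show a move between -1.5 kcal/mol and -0.6 kcal/mol, with a median of -1.1 kcal/mol: this step lies at the lower edge of that span. For a next step computed alike expect the barrier at ωB97M-V/def2-TZVP within 0.5 kcal/mol of its barrier at M06-2X/def2-TZVP plus the class's median: the sum lay that near in eight of ten or more of the steps counted. For this step the sum of 35.1 kcal/mol and the median is 34.0 kcal/mol; the barrier at ωB97M-V/def2-TZVP is 33.6 kcal/mol, 0.4 kcal/mol away, within the allowance; without the median the distance is 1.5 kcal/mol. This step belongs to the 201 steps counted.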